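`C[C:6]1=[CH:4][C@@H:2](C2CC2)[O:8]1`

A: Look at the groups around the ring. C6 carries a methyl group, C4 a single hydrogen, and C2 a hydrogen and a cyclopropyl group. O8 bridges C2 and C6, and with the double bond between C6 and C4 this makes a four-membered ring.

B: Let us have the whole step as drawn.

A: `C[C:6]1=[CH:4][C@@H:2](C2CC2)[O:8]1>>C[C:6](/[CH:4]=[CH:2]/C1CC1)=[O:8]`

B: Which bonds change?

A: O8-C2 breaks. O8-C6 rises to a double bond. C4-C2 rises to a double bond, and C6-C4 drops to a single bond. On the right stands an open chain: a methyl ketone with the cyclopropyl group at the other end of a trans double bond.

B: Do the two groups sit on the bonds that change?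

A: They sit next to them. The methyl group is on C6, the atom shared by O8-C6 and C6-C4. The cyclopropyl group is on C2, the atom shared by O8-C2 and C4-C2. C4 stands between these two carbons, and the bonds to the groups themselves stay as drawn.

The step drawn here, read from left to right, is a four-electron ring opening of a 2H-oxete.

B: Where do the structures come from?

A: The saddle point and the minima on both sides were optimised at B3LYP-D3(BJ)/def2-SVP. Every other level here is a single point on those structures.

B: Then three questions are open. How high is the barrier at the level of the structures, how much energy separates the two sides, and how far do these numbers differ at the other levels?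

A: The level is B3LYP-D3(BJ)/def2-SVP in the gas phase and the energies are given in electronic energy, unless something else is named; a barrier is counted from the reactant at its lowest located minimum. The step has to pass a 19.8 kcal/mol barrier in electronic energy above the reactant at its lowest located minimum at B3LYP-D3(BJ)/def2-SVP in the gas phase. Between its two sides the calculation finds a reaction energy of -29.6 kcal/mol in electronic energy between the separate, relaxed molecules of the two sides at B3LYP-D3(BJ)/def2-SVP in the gas phase.

B: Take the other levels one functional at a time. What does the step show at the first of them?

A: It shows a 24.6 kcal/mol barrier in electronic energy above the reactant at its lowest located minimum at M06-2X/6-311+G(d,p)//B3LYP-D3(BJ)/def2-SVP in the gas phase. The two sides come out with a reaction energy of -26.4 kcal/mol in electronic energy between the separate, relaxed molecules of the two sides at M06-2X/6-311+G(d,p)//B3LYP-D3(BJ)/def2-SVP in the gas phase. Going from B3LYP-D3(BJ)/def2-SVP to M06-2X/6-311+G(d,p)//B3LYP-D3(BJ)/def2-SVP, in electronic energy in the gas phase, raises the barrier, counted from the reactant at its lowest located minimum, by 4.8 kcal/mol.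

B: Now the other basis set with that functional. What are the two numbers?

A: The saddle point stands at a 24.8 kcal/mol barrier in electronic energy above the reactant at its lowest located minimum at M06-2X/def2-TZVP//B3LYP-D3(BJ)/def2-SVP in the gas phase. For the two sides the calculation has a reaction energy of -25.8 kcal/mol in electronic energy between the separate, relaxed molecules of the two sides at M06-2X/def2-TZVP//B3LYP-D3(BJ)/def2-SVP in the gas phase. Going from B3LYP-D3(BJ)/def2-SVP to M06-2X/def2-TZVP//B3LYP-D3(BJ)/def2-SVP, in electronic energy in the gas phase, raises the barrier, counted from the reactant at its lowest located minimum, by 5.0 kcal/mol.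

B: Last comes the next functional. What does it give on the same structures?

A: The step shows a 21.5 kcal/mol barrier in electronic energy above the reactant at its lowest located minimum at PBE0-D3(BJ)/def2-TZVP//B3LYP-D3(BJ)/def2-SVP in the gas phase. Its two sides come out with a reaction energy of -25.1 kcal/mol in electronic energy between the separate, relaxed molecules of the two sides at PBE0-D3(BJ)/def2-TZVP//B3LYP-D3(BJ)/def2-SVP in the gas phase. Going from B3LYP-D3(BJ)/def2-SVP to PBE0-D3(BJ)/def2-TZVP//B3LYP-D3(BJ)/def2-SVP, in electronic energy in the gas phase, raises the barrier, counted from the reactant at its lowest located minimum, by 1.7 kcal/mol.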